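In `[CH:9]#[N+:2][O-:6]` the carbon C9 carries one hydrogen and is joined to N2, which bears the formal positive charge; O6 bears the negative one. In `C=CCOC(=O)[CH:5]=[CH2:4]` the ester group sits on C5, while C4 is an unsubstituted methylene end. The second alkene, in the allyl part beyond the ester oxygen, is not among the reacting atoms.

Which bonds must change? C9-C5 forms and O6-C4 forms, so the product `C=CCOC(=O)[C@H:5]1[CH:9]=[N:2][O:6][CH2:4]1` contains a ring of five atoms. C9-N2 drops to a double bond and C5-C4 drops to a single bond.

How high should the climb be? The forecaster reasoned that the terminal carbon C4 would be the better partner for the dipole carbon. It reasoned that joining C9 to the substituted C5 should therefore cost something extra, and that the ester group next to the new bond would add to this. The barrier was expected to lie somewhat above that of a plain alkene in its best orientation.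

And the reaction energy? The forecaster argued that two pi bonds would be traded for two sigma bonds, and that the ester would give up its conjugation with the alkene. It expected a strongly negative value.

A convention comes before any energy: energies are given in electronic energy at ωB97M-V/def2-TZVP//B3LYP-D3(BJ)/def2-SVP in the gas phase, unless something else is named, and a barrier is counted from the separated molecules.

For the saddle point, whose reacting atoms form a ring of five atoms, the calculation finds a 12.5 kcal/mol barrier in electronic energy above the separated molecules at ωB97M-V/def2-TZVP//B3LYP-D3(BJ)/def2-SVP in the gas phase. The blind forecast of 9.5 kcal/mol for the barrier in electronic energy above the separated molecules at ωB97M-V/def2-TZVP//B3LYP-D3(BJ)/def2-SVP in the gas phase lies 3.0 kcal/mol under the calculated value.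

On the product side the computed result is a reaction energy of -46.2 kcal/mol in electronic energy between the separate, relaxed molecules of the two sides at ωB97M-V/def2-TZVP//B3LYP-D3(BJ)/def2-SVP in the gas phase. As for that quantity, the blind forecast of -46.0 kcal/mol for the reaction energy in electronic energy between the separate, relaxed molecules of the two sides at ωB97M-V/def2-TZVP//B3LYP-D3(BJ)/def2-SVP in the gas phase lies 0.2 kcal/mol over the calculated value and counts as a hit.

From where else can the climb be counted? The two partners form a complex, and from there the same saddle point stands as a 16.9 kcal/mol barrier in electronic energy above the complex of the two partners at ωB97M-V/def2-TZVP//B3LYP-D3(BJ)/def2-SVP in the gas phase.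

What do other levels make of the same geometries? Side by side, the barrier in electronic energy above the separated molecules in the gas phase, always with the saddle point and the minima on both sides as optimised at B3LYP-D3(BJ)/def2-SVP, comes to 7.6 kcal/mol at B3LYP-D3(BJ)/def2-SVP, 15.0 kcal/mol at M06-2X/def2-TZVP, 9.8 kcal/mol at PBE0-D3(BJ)/def2-TZVP, 13.0 kcal/mol at ωB97X-D/6-311+G(d,p) and 12.5 kcal/mol at ωB97M-V/def2-TZVP.

What does a surrounding medium do? In the one model of acetonitrile, going from the gas phase to a conductor-like polarizable continuum model of acetonitrile at B3LYP-D3(BJ)/def2-SVP, in electronic energy, raises the barrier, counted from the separated molecules, by 2.2 kcal/mol. In the other, going from the gas phase to the SMD (solvation model based on density) continuum model of acetonitrile at B3LYP-D3(BJ)/def2-SVP, in electronic energy, raises the barrier, counted from the separated molecules, by 1.1 kcal/mol. For toluene, going from the gas phase to a conductor-like polarizable continuum model of toluene at B3LYP-D3(BJ)/def2-SVP, in electronic energy, raises the barrier, counted from the separated molecules, by 1.2 kcal/mol. Finally, going from the gas phase to the SMD (solvation model based on density) continuum model of toluene at B3LYP-D3(BJ)/def2-SVP, in electronic energy, moves the barrier, counted from the separated molecules, by 0.8 kcal/mol, which counts as about the same.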